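We have three bonds to account for in `C[C:2](C)([CH2:9]CC#N)[N+:5](=[O:1])[O-:3]>>C[C:2](C)=[CH:9]CC#N.[N:5](=[O:1])[OH:3]`: H9-O3 has to form, while H9-C9 and C2-N5 have to break. The step drawn here, read from left to right, is a five-centre loss of nitrous acid from a nitroalkane. C2 carries two methyl groups and the nitro nitrogen N5; its neighbour C9 carries H9 and a methylene group that leads on to the cyano group. O3 is one of the two oxygens on N5. In the drawing of the product, C9-C2 rises to a double bond.

So H9 has to travel from C9 to O3, and N5 has to leave C2. What does the structure look like at the saddle point? How far has each bond come there? Does the path pause at an intermediate on the way?

Let us look at the bonds that break. The reactant has a C2-N5 distance of 1.55 Å at the reactant end of the path and an H9-C9 distance of 1.10 Å. The optimised saddle point has 1.25 Å for H9-O3 and 1.37 Å for H9-C9 and 2.28 Å for C2-N5 at the transition state, along with an angle H9-C9-C2-N5 of -5° at the transition state.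

To say how far each bond has come, we need a scale: by bond order is meant the Wiberg bond order in the IAO basis, by charge the IAO charge, at B3LYP-D3(BJ)/def2-SVP. H9-O3 has made 54% of its change in bond order at the transition state, and H9-C9 has made 58% of its change in bond order. H9-C9 and H9-O3 are about equally far along at the transition state. Along the path H9-C9 and H9-O3 change together. For the bond to nitrogen, C2-N5 has made 76% of its change in bond order at the transition state. On average the three forming and breaking bonds stand at 63% of their change in bond order, and this is a late transition state. Between C9 and C2 the saddle point has a bond order of 1.37 for C9-C2 at the transition state.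

What happens to the charge at N5? We set a charge of 0.54 e on N5 at the reactant end of the path beside a charge of 0.27 e on N5 at the transition state.

Is there an intermediate? We find a synchronicity of 0.89 at the transition state, and the path has a single stage.

How high is the climb to this structure? The level is ωB97X-D/def2-SVP//B3LYP-D3(BJ)/def2-SVP in the gas phase, the energies are given in free energy (harmonic, 1 atm) and a barrier is counted from the minimum at the reactant end of the path, unless something else is named. The calculation puts the climb at a 41.0 kcal/mol barrier at ωB97X-D/def2-SVP//B3LYP-D3(BJ)/def2-SVP in the gas phase, in free energy (harmonic, 1 atm), above the minimum at the reactant end of the path.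

And where does the step end? It closes with a reaction energy of 14.7 kcal/mol at ωB97X-D/def2-SVP//B3LYP-D3(BJ)/def2-SVP in the gas phase, in free energy (harmonic, 1 atm), between the minima at the two ends of the path.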